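What has to happen to the bonds in `COC(=O)[C@@:9]12[C@H](C(=O)C(F)(F)F)C[C@@H:5]([CH:2]=[CH:4]1)[O:3][C:1]2=O>>COC(=O)[C:9]1=[CH:4][CH:2]=[CH:5]C[C@H]1C(=O)C(F)(F)F.O=[C:1]=[O:3]`?

Two bonds have to break, C9-C1 and C5-O3, and the drawing has none forming. As drawn, from left to right, this step is a retro-Diels-Alder loss of carbon dioxide from the bicyclic adduct of a 2-pyrone and an alkene. The reactant `COC(=O)[C@:9]12[CH:4]=[CH:2][C@H:5](C[C@H]1C(=O)C(F)(F)F)[O:3][C:1]2=O` has a six-membered carbocycle, and a two-atom lactone bridge of C1 and O3 spans its ring atoms C9 and C5. C1 carries a carbonyl oxygen, and O3 links C1 to C5. Along one side of the carbocycle, C4 and C2 stand between C9 and C5, joined to each other by a drawn double bond, and each of them carries one hydrogen. Along the other side stand a methylene carbon, bonded to C5, and a ring carbon bearing a trifluoroacetyl group, bonded to C9. That group is a ketone carbonyl capped by a trifluoromethyl group. C9 also carries a methyl ester group, and C5 carries one hydrogen. The bridge departs as `O=[C:1]=[O:3]`. In that molecule, O3-C1 rises to a double bond. The carbocycle becomes the cyclohexadiene `COC(=O)[C:9]1=[CH:4][CH:2]=[CH:5]C[C@H]1C(=O)C(F)(F)F`. In its ring, C9-C4 rises to a double bond, C2-C5 rises to a double bond, and C4-C2 drops to a single bond. The reactant is drawn with three stereocentres: C9, C5 and the carbon bearing the trifluoroacetyl group. In the cyclohexadiene, that carbon is the one stereocentre drawn.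

A barrier is counted from the reactant at its lowest located minimum; the barriers told here are electronic energies, all at B3LYP-D3(BJ)/def2-SVP; nothing was optimised in a solvent model: the gas-phase geometries are kept, and the energy in such a model is computed on them as they are. From the gas phase to a conductor-like polarizable continuum model of acetonitrile this step's barrier goes from 28.8 kcal/mol to 27.8 kcal/mol, and the shift is -1.0 kcal/mol. With 400 steps of this class counted, the barrier shifts by a median of -1.8 kcal/mol, in eight of ten steps by -2.4 kcal/mol to -0.8 kcal/mol; this step belongs to those counted and lies within that span. As for a further step of this class, the estimate of the barrier in the conductor-like model of acetonitrile is the value in the gas phase less 1.8 kcal/mol; the margin on that is 1.0 kcal/mol, the farthest that the span runs from its median; what the margin covers is the shift's spread among the counted steps, not a model's error; at 1.0 kcal/mol the margin is over half of the median's 1.8 kcal/mol: the rule says which way the barrier shifts rather than how far. With this step's own numbers the rule reads 28.8 kcal/mol less 1.8 kcal/mol, or 27.0 kcal/mol; in the conductor-like model of acetonitrile the calculation finds 27.8 kcal/mol; the gap, 0.8 kcal/mol, lies inside the margin; the barrier in the gas phase, left as it is, lies 1.0 kcal/mol from the value computed in the conductor-like model of acetonitrile. B3LYP-D3(BJ)/def2-SVP puts this step's gas-phase barrier too low: on the same geometries ωB97M-V/def2-TZVP gives 35.8 kcal/mol.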